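`C1CC1[C@@H:3]1[CH:8]=[CH:9][CH2:1]1`

A: Start with the groups: this is a cyclobutene carrying a cyclopropyl group on the saturated ring carbon C3, drawn as `C1CC1[C@@H:3]1[CH:8]=[CH:9][CH2:1]1>>C1CC1/[CH:3]=[CH:8]/[CH:9]=[CH2:1]`.

B: What stands next to C3 in the ring?

A: On one side stands C8, doubly bonded to C9. On the other side stands C1, a methylene carbon bonded to C9. C3 itself carries one hydrogen, the cyclopropyl group, C8 and C1, and it is a stereocentre as drawn.

B: The substituent is on C3 only, then? What do C8 and C9 carry?

A: One hydrogen each, on both sides of the arrow. C1 carries two hydrogens on both sides as well, and it has no substituent.

B: Now the right side of the arrow. How many rings remain there?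

A: One, the three-membered ring of the cyclopropyl group. The cyclobutene ring has opened, and its carbons now form the chain C3, C8, C9, C1, with a double bond at each end. Reactant and product are isomers: no atom enters or leaves.

B: Which bonds change, then?

A: C3-C1 breaks. C3-C8 rises to a double bond, C9-C1 rises to a double bond, and C8-C9 drops to a single bond.

B: And the cyclopropyl group?

A: Its ring is drawn intact on both sides, attached to C3. C3 is no stereocentre in the product, where it is a doubly bonded carbon with one hydrogen, and the C3-C8 double bond is drawn trans.

B: So one ring bond opens and the chain ends up as a diene. How high is the barrier to that?

A: No structure was relaxed in a solvent: each number there rests on single points at the gas-phase geometries and is set against the gas phase; energies are electronic, at B3LYP-D3(BJ)/def2-SVP, the barrier counted from the minimum at the reactant end of the path; 0.5 kcal/mol or less counts as about the same.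

A: The calculation gives this ring opening a barrier of 30.9 kcal/mol in the gas phase.

B: The conductor-like model lowers the barrier by 0.5 kcal/mol in acetonitrile and lowers it by 0.3 kcal/mol in toluene: both count as about the same as in the gas phase.

A: SMD lowers the barrier by 0.1 kcal/mol in acetonitrile and raises it by 0.2 kcal/mol in toluene: both count as about the same as in the gas phase.

B: The conductor-like model and SMD lie within 0.5 kcal/mol of each other in the barrier, for each solvent.

A: By charge is meant the IAO charge.

B: The labelled atoms are the ring carbons C3, C8, C9 and C1 of the cyclobutene: C3-C1 breaks, C3-C8 and C9-C1 rise to double bonds, and C8-C9 drops to a single bond.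

A: At the transition state the labelled atoms bear about as much charge, signs aside, as at the reactant end of the path.

A: In every 100 steps computed alike whose labelled atoms bear about as much charge, signs aside, at the transition state, acetonitrile in the conductor-like model lowers the barrier in 48, raises it in 17 and leaves it about the same in 35: this step belongs to the 35 with about the same barrier; in SMD acetonitrile leaves this step's barrier about the same.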